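On seeing the reaction `c1ccc(-c2ccccc2[C:3]2=[CH:10][C:8](=[O:4])[C:5](=[O:1])[O:9]2)nc1>>c1ccc(-c2ccccc2[C:3]([CH:10]=[C:8]=[O:4])=[O:9])nc1.[C-:5]#[O+:1]`, the forecaster pictured C5 leaving with O1 as carbon monoxide.

As drawn, from left to right, this step is a loss of carbon monoxide from a furan-2,3-dione to an alpha-oxoketene.

The drawing fixes what has to change. The ring has five atoms: C3, C10, C8, C5 and O9. C5 bears O1 as a carbonyl group and is bound to O9 on one side and to C8 on the other, while C8 bears O4 as a second carbonyl group. C3 carries a benzene ring, and the position next to that attachment holds a pyridyl ring; both aromatic rings appear unchanged on the two sides of the arrow. O9-C5 and C5-C8 break, and this frees C5 with O1 attached, as C5-O1 rises to a triple bond. In the open chain that remains, C10-C3 drops to a single bond, O9-C3 rises to a double bond and C8-C10 rises to a double bond, so C8 becomes the central carbon of a ketene with O4 at its end.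

The forecaster reasoned that the lone pairs of O9 could stabilise C5 as it departed. It reasoned that O9-C5 should therefore stay comparatively short while C5-C8 should stretch further. The forecaster argued that the electron pair of C5-C8 would be pushed through C8 into the developing ketene. The forecaster judged that the loss of two sigma bonds would have to be paid for in thermal activation. The forecaster expected a transition state roughly midway along the reaction.

The question of what the two ring bonds look like at the top of the path comes first. For the carbon-oxygen ring bond, the calculation finds an O9-C5 distance of 1.39 Å at the reactant end of the path and then an O9-C5 distance of 2.05 Å at the transition state. The forecast of 1.75 Å for O9-C5 was 0.30 Å too short. The carbon-carbon ring bond has a C5-C8 distance of 1.56 Å at the reactant end of the path and then a C5-C8 distance of 2.08 Å at the transition state. The forecast of 2.05 Å for C5-C8 was 0.03 Å too short, which counts as a hit.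

Distances describe only the geometry, and the electronic description of the same structure comes next. Charges are IAO charges and bond orders are Wiberg bond orders in the IAO basis, at B3LYP-D3(BJ)/def2-SVP. The two ring bonds appear with O9-C5 with a bond order of 0.26 at the transition state and C5-C8 with a bond order of 0.36. Along the rest of the chain, the computed structure has O9-C3 with a bond order of 1.56, C8-C10 with a bond order of 1.45 and C10-C3 with a bond order of 1.20. The two carbonyl groups appear with C5-O1 with a bond order of 2.38 and O4-C8 with a bond order of 1.95.

Three atoms of the ring can be followed by their charges as well. Turning to the atom that leaves, the calculation places C5 with a charge of 0.47 e at the reactant end of the path and then C5 with a charge of 0.27 e at the transition state. The ring oxygen carries O9 with a charge of -0.31 e at the reactant end of the path and then O9 with a charge of -0.40 e at the transition state. The ketene carbon has C8 with a charge of 0.30 e at the reactant end of the path and then C8 with a charge of 0.42 e at the transition state.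

How far the step has gone at its saddle point can now be stated. O9-C5 stands at 75% of its change in bond order, and C5-C8 stands at 59% of its change in bond order. The two breaking bonds have made 67% of their change in bond order on average, and the structure has a synchronicity of 0.88 at the transition state. At the transition state, C5-C8 is less advanced than O9-C5. The blind forecast that the transition state would be central does not hold: the transition state is late. The path has a single stage.

One question remains, the height of the climb. Unless something else is named, an energy here is an electronic energy with zero-point energy at ωB97M-V/def2-TZVP on geometries from B3LYP-D3(BJ)/def2-SVP in the gas phase, and a barrier is counted from the reactant at its lowest located minimum. Across the whole step, the calculation arrives at a reaction energy in electronic energy with zero-point energy between the separate, relaxed molecules of the two sides at ωB97M-V/def2-TZVP//B3LYP-D3(BJ)/def2-SVP in the gas phase that comes to 10.1 kcal/mol. On the geometries optimised at B3LYP-D3(BJ)/def2-SVP, the saddle point's and those of the minima on both sides, the barrier in electronic energy with zero-point energy above the reactant at its lowest located minimum in the gas phase comes to 25.8 kcal/mol at B3LYP-D3(BJ)/def2-SVP, 25.7 kcal/mol at M06-2X/6-311+G(d,p), 28.5 kcal/mol at M06-2X/6-31G(d), 30.7 kcal/mol at ωB97X-D/def2-SVP and 25.4 kcal/mol at ωB97M-V/def2-TZVP. The blind forecast of 31.0 kcal/mol for the barrier in electronic energy with zero-point energy above the reactant at its lowest located minimum at ωB97M-V/def2-TZVP//B3LYP-D3(BJ)/def2-SVP in the gas phase was 5.6 kcal/mol too high.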